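What happens at the atoms of this step, and what margin do I keep on a further step of its class?

Start with what sits on the reacting atoms in the drawing: `[BH3-:7][NH3+:1].C/[N:9]=[CH:2]/C1CCC1>>[BH2:7][NH2:1].C[NH:9][CH2:2]C1CCC1`.

The step drawn here, read from left to right, is a transfer of two hydrogens from an amine borane to an imine.

On the left stands the amine borane `[BH3-:7][NH3+:1]`: boron B7 carries three hydrogens and a formal minus charge, nitrogen N1 carries three hydrogens and a formal plus charge, and B7 and N1 are joined. Beside it stands the imine `C/[N:9]=[CH:2]/C1CCC1`: N9 bears a methyl group, and C2 bears one hydrogen and a four-membered carbon ring, with a double bond between C2 and N9. On the right stand `[BH2:7][NH2:1]`, where B7 and N1 each carry two hydrogens and no formal charge, and the amine `C[NH:9][CH2:2]C1CCC1`, where N9 holds the former H1 and C2 holds two hydrogens, one of them the former H7. Two bonds form, H1-N9 and H7-C2. Two bonds break, H1-N1 and B7-H7. C2-N9 drops to a single bond.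

By reaction energy is meant the difference between the separate, relaxed molecules of the two sides; the energies are electronic, in the gas phase; only the level of the energy changes: the geometries are those of B3LYP-D3(BJ)/def2-SVP. From M06-2X/def2-TZVP to ωB97M-V/def2-TZVP this step's reaction energy goes from -28.5 kcal/mol to -27.3 kcal/mol; the shift is +1.2 kcal/mol. Within the class, over 127 counted steps, shifts run from +0.8 kcal/mol to +1.6 kcal/mol in eight cases of ten, with a median of +1.2 kcal/mol; this step, one of those counted, lies inside that span. As to a further step of the class, the estimate of the reaction energy at ωB97M-V/def2-TZVP is the value at M06-2X/def2-TZVP plus 1.2 kcal/mol, give or take 0.4 kcal/mol (how far the span above reaches from its median); such a margin covers the move from one level to the other and says nothing of the error left at the second. Worked on this step, -28.5 kcal/mol plus 1.2 kcal/mol makes -27.3 kcal/mol: the value at ωB97M-V/def2-TZVP, to the tenth.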